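How do I think through this step, from the drawn structures to the barrier?

Begin with the drawing: `O=C(c1nn[nH]n1)N(C[CH:5]=[CH2:4])c1[c:9]c(C(C)(C)C)cc(C(C)=O)c1O>>[nH]1nc(C(N2C[CH:5][CH2:4][c:9]3c(C(C)(C)C)cc(C(C)=O)c(O)c23)=O)nn1`. C9 is a ring carbon that carries no substituent and bears the unpaired electron. One ring neighbour of C9 holds a tert-butyl group, and the other holds a nitrogen. That nitrogen carries an allyl group and a carbonyl group joined to a tetrazole ring. The benzene ring also bears a hydroxyl group, next to the nitrogen-bearing carbon, and an acetyl group. In the allyl group, C5 and C4 are the two alkene carbons, and C4 is the methylene end.

In kind, the step is an attack of an aryl radical on an allyl group that closes a six-membered ring.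

Now compare the two sides. C4-C9 is the new bond, and C4-C5 drops to a single bond. In the product, C5 bears the unpaired electron.

So two questions arise. How close are C4 and C9 in the transition state? And how far has C4-C5 stretched there? The reactant has C4-C5 at 1.32 Å at the start of the path. Beside it stand a C4-C5 distance of 1.35 Å in the transition structure and a C4-C9 distance of 2.30 Å at the saddle. For comparison, the ring-closed structure has a C4-C9 separation of 1.52 Å in the path's last minimum and a C4-C5 distance of 1.49 Å at the path's product end.

How high is the barrier, and where does the step finish? For the energies, numbers mean gas-phase electronic energy, counted from the starting minimum. Behind both geometries and energies stands OrbMol v2 (a neural network potential). The ring closure has a barrier of 4.8 kcal/mol. The step finishes with a reaction energy of -33.4 kcal/mol from start to end of the path. The barrier belongs to one starting conformer. The potential approximates ωB97M-V with def2-TZVPD.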